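The forecaster had the drawn structures, the bonds that change, the level and the medium to work from, and it saw no number from the calculation. The reaction as drawn is `C1(C)(C)NC(C=C1C(NCC[N:6]([C@H](C(Nc1c(C)cccc1C)=O)C)CCC[CH2:1][Br:4])=O)(C)C>>C(=O)(NCC[N+:6]1([CH2:1]CCC1)[C@@H](C)C(Nc1c(cccc1C)C)=O)C1C(NC(C=1)(C)C)(C)C.[Br-:4]`. The step is a displacement of bromide by an amine of the same chain, which closes a ring.

On the left, the tertiary nitrogen N6 carries three groups: a branched group bearing an amide, a two-carbon chain bearing a second amide, and a four-carbon chain whose far carbon, C1, holds Br4. On the right, N6 carries four carbons and a positive charge, and bromide stands apart as an ion. N6-C1 forms and C1-Br4 breaks. The product holds a five-membered ring that contains the charged nitrogen.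

The forecaster reasoned that separating charge within a neutral molecule should be costly. It thought that bromide as a leaving group and an open primary carbon should help, and it judged that the tether holding the nitrogen close should help as well. The forecaster argued that the branched group on the nitrogen and the nearby amide carbonyl should raise the barrier somewhat. The forecaster expected the two amide hydrogens to reach the departing bromide and to steady it substantially. The forecaster concluded that the barrier should lie well below that of an unassisted case. The forecaster expected a transition state with the carbon-bromine bond stretched a good deal and the forming bond to nitrogen still clearly longer than its final length.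

Both energies and geometries come from OrbMol v2 (a neural network potential). For everything below, gas-phase electronic energy is meant, measured from the reactant-side minimum, where nothing else is named. The calculation finds a barrier of 26.9 kcal/mol. The blind forecast of 21.0 kcal/mol for the barrier was 5.9 kcal/mol too low. The step as a whole carries a -11.1 kcal/mol reaction energy, from one end of the path to the other, with the products together as an ion pair. The path started from a single starting conformer.

Next, the geometry of the saddle point, bond by bond. GFN2-xTB supplied the bond orders, of Wiberg's kind.

Take the carbon-bromine bond. The reactant has C1-Br4 at 1.95 Å at the start of the path, and the computed saddle point shows C1-Br4 at 2.55 Å at the transition state. The forecast of 2.55 Å for C1-Br4 was right to the printed digit. That structure also carries a bond order of 0.50 for C1-Br4.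

Now the nitrogen side. The product has N6-C1 at 1.51 Å at the path's product end. The saddle point shows a bond order of 0.38 for N6-C1 at the saddle, with an N6-C1 length of 1.98 Å at the saddle. The forecast of 2.05 Å for N6-C1 was 0.07 Å too long. The potential approximates ωB97M-V/def2-TZVPD.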